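At the reactant end of the path two separate molecules lie side by side, and every bond is still as drawn. The first is `Fc1ccc([C:4]#[N+:7][O-:9])cc1`. In it the carbon C4 is attached to a fluorine-bearing benzene ring and is drawn with a triple bond to N7. N7 carries a formal positive charge, and its neighbour O9 carries a formal negative charge. The second molecule is `CO[C:3]#[C:1]C`, an alkyne. Its carbon C3 bears a methoxy group and its carbon C1 bears a methyl group. The product is `CO[c:3]1[c:4](-c2ccc(F)cc2)[n:7][o:9][c:1]1C`, a ring of five atoms made up of C3, C4, N7, O9 and C1.

Reading the two sides against each other gives the list of changes. C4-C3 forms, and O9-C1 forms. C4-N7 is drawn as a triple bond in the reactant and as a ring bond in the product. C3-C1, the triple bond of the alkyne, likewise ends as a ring bond. The methoxy group stays on C3 and the methyl group stays on C1, so in the product the methoxy carbon is the neighbour of the aryl-bearing carbon, and the methyl carbon is the neighbour of the ring oxygen. At the saddle point the reacting atoms form a ring of five atoms.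

Several things are open. Does the path pass through any intermediate? Where on the path does the transition state lie? How high is it? How far have the two new bonds come at each point?

Two conventions are needed to follow the path: the bond orders are of Wiberg's kind, in the IAO basis, and energies are given in electronic energy at B3LYP-D3(BJ)/def2-SVP in the gas phase, unless something else is named, and a barrier is counted from the complex of the two partners. On the form of the path, the path runs in one stage. As for the position of the saddle point, the transition state comes at 22% of the stretch of the path in which the bonds change, and judged by how far the bond changes have come, the transition state is early. The calculation assigns to this saddle point a barrier of 18.7 kcal/mol in electronic energy above the complex of the two partners at B3LYP-D3(BJ)/def2-SVP in the gas phase. A single-point energy on the same geometry gives a barrier of 21.0 kcal/mol in electronic energy above the complex of the two partners at ωB97M-V/def2-TZVP//B3LYP-D3(BJ)/def2-SVP in the gas phase.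

Beyond the saddle point the things to look at are the two contacts that close the ring, the carbon-carbon contact at the methoxy end of the alkyne and the oxygen-carbon contact at its methyl end. Around the middle of the stretch, at 52% of the stretch of the path in which the bonds change the electronic energy at B3LYP-D3(BJ)/def2-SVP in the gas phase is 1.5 kcal/mol above the complex of the two partners, with C4-C3 at 1.83 Å (bond order 0.74), O9-C1 at 2.09 Å (0.53). The progress of each bond can also be located on its own. C4-C3 reaches half of its change at 43% of the stretch of the path in which the bonds change. O9-C1 reaches half of its change at 54% of that stretch.

What remains is the product end. There the two lengths can be read as those of ring bonds, and the energy shows where the five-membered ring stands relative to the starting complex. In the computed path, at 98% of the stretch of the path in which the bonds change the electronic energy at B3LYP-D3(BJ)/def2-SVP in the gas phase is 60.1 kcal/mol below the complex of the two partners, with C4-C3 at 1.50 Å (bond order 1.12), O9-C1 at 1.46 Å (1.02).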